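`C[C:4]#[C:3][CH2:1][N@+:2](C)(c1ccc(Br)cc1)[O-:7]`

Let's start with what hangs on the reacting atoms. The nitrogen N2 carries a formal plus charge and holds four groups: a methyl group, a para-bromophenyl group, the oxygen O7 with its formal minus charge, and the methylene carbon C1. C1 is bonded to the alkyne carbon C3, and C3 is triple-bonded to C4, which bears a second methyl group. Here is the step on the board: `C[C:4]#[C:3][CH2:1][N@+:2](C)(c1ccc(Br)cc1)[O-:7]>>C[C:4](=[C:3]=[CH2:1])[O:7][N:2](C)c1ccc(Br)cc1`.

As drawn, from left to right, this step is a [2,3] shift of propargylamine N-oxides to O-allenyl hydroxylamines.

Reading the drawing from left to right, the new bond C4-O7 forms and C1-N2 breaks. C3-C1 rises to a double bond, while C4-C3 is drawn triple on the left and double on the right. We take the saddle point and the minima on both sides as optimised at B3LYP-D3(BJ)/def2-SVP, and each other level we look at is a single point on those structures.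

So we have three questions on the board. How high does the saddle point stand above the reactant? What energy separates the two ends of the step? And how far do those two numbers differ from level to level?

What follows is electronic energy at B3LYP-D3(BJ)/def2-SVP in the gas phase, with each barrier counted from the reactant at its lowest located minimum, wherever nothing else is named. Getting from the reactant to the saddle point takes an 11.8 kcal/mol barrier in electronic energy above the reactant at its lowest located minimum at B3LYP-D3(BJ)/def2-SVP in the gas phase. The step as a whole carries a reaction energy that comes to -23.5 kcal/mol in electronic energy between the reactant and the product, each at its lowest located minimum at B3LYP-D3(BJ)/def2-SVP in the gas phase.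

Now we keep this functional and try two other basis sets. The reactant faces a 12.8 kcal/mol barrier in electronic energy above the reactant at its lowest located minimum at B3LYP-D3(BJ)/6-31G(d)//B3LYP-D3(BJ)/def2-SVP in the gas phase. The two ends of the step are separated by a reaction energy that comes to -20.9 kcal/mol in electronic energy between the reactant and the product, each at its lowest located minimum at B3LYP-D3(BJ)/6-31G(d)//B3LYP-D3(BJ)/def2-SVP in the gas phase. With the next basis set, the climb comes out as a 12.8 kcal/mol barrier in electronic energy above the reactant at its lowest located minimum at B3LYP-D3(BJ)/def2-TZVP//B3LYP-D3(BJ)/def2-SVP in the gas phase. For the step as a whole we now write down a reaction energy that comes to -19.1 kcal/mol in electronic energy between the reactant and the product, each at its lowest located minimum at B3LYP-D3(BJ)/def2-TZVP//B3LYP-D3(BJ)/def2-SVP in the gas phase.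

Let's move to a second functional, again with two basis sets. The reactant now faces a 20.6 kcal/mol barrier in electronic energy above the reactant at its lowest located minimum at M06-2X/6-31G(d)//B3LYP-D3(BJ)/def2-SVP in the gas phase. The step carries a reaction energy that comes to -19.0 kcal/mol in electronic energy between the reactant and the product, each at its lowest located minimum at M06-2X/6-31G(d)//B3LYP-D3(BJ)/def2-SVP in the gas phase. How far does that barrier stand from our starting number? Set against B3LYP-D3(BJ)/def2-SVP, M06-2X/6-31G(d)//B3LYP-D3(BJ)/def2-SVP raises the barrier, counted from the reactant at its lowest located minimum, by 8.8 kcal/mol; both barriers are in electronic energy in the gas phase.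

We change the basis set once more. Reaching the saddle point now takes a 21.4 kcal/mol barrier in electronic energy above the reactant at its lowest located minimum at M06-2X/def2-TZVP//B3LYP-D3(BJ)/def2-SVP in the gas phase. The two ends are separated by a reaction energy that comes to -16.2 kcal/mol in electronic energy between the reactant and the product, each at its lowest located minimum at M06-2X/def2-TZVP//B3LYP-D3(BJ)/def2-SVP in the gas phase. And the distance from our starting number? Set against B3LYP-D3(BJ)/def2-SVP, M06-2X/def2-TZVP//B3LYP-D3(BJ)/def2-SVP raises the barrier, counted from the reactant at its lowest located minimum, by 9.6 kcal/mol; both barriers are in electronic energy in the gas phase.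

That leaves a third functional, with one basis set. The climb from the reactant comes out as an 18.6 kcal/mol barrier in electronic energy above the reactant at its lowest located minimum at ωB97X-D/def2-TZVP//B3LYP-D3(BJ)/def2-SVP in the gas phase. For the step as a whole we write down a reaction energy that comes to -18.4 kcal/mol in electronic energy between the reactant and the product, each at its lowest located minimum at ωB97X-D/def2-TZVP//B3LYP-D3(BJ)/def2-SVP in the gas phase. One last distance goes on the board. Set against B3LYP-D3(BJ)/def2-SVP, ωB97X-D/def2-TZVP//B3LYP-D3(BJ)/def2-SVP raises the barrier, counted from the reactant at its lowest located minimum, by 6.8 kcal/mol; both barriers are in electronic energy in the gas phase.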